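A: The step as drawn is `O=[C:1]1[CH:5]=[C:2](C(F)(F)F)[C@H:8]1C(F)(F)F>>O=[C:1]=[CH:5]/[C:2](C(F)(F)F)=[CH:8]\C(F)(F)F`. One bond has to break: C1-C8, the ring bond between the carbonyl carbon and the carbon that bears a hydrogen and a trifluoromethyl group. C1-C5 rises to a double bond. C2-C8 rises to a double bond. C5-C2 drops to a single bond.

B: What do we call the step?

A: As drawn, from left to right, this step is an electrocyclic ring opening of a cyclobutenone to a vinylketene.

B: How high is the saddle point between the two structures? And when somebody quotes "the barrier", which energy is meant? One saddle point can carry several numbers, all of them correct.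

A: Then we fix the reference: the setting, unless another is named: electronic energy, ωB97M-V/def2-TZVP//B3LYP-D3(BJ)/def2-SVP, the gas phase, with a barrier measured from the reactant at its lowest located minimum. On that footing the calculation gives a 28.1 kcal/mol barrier at ωB97M-V/def2-TZVP//B3LYP-D3(BJ)/def2-SVP in the gas phase, in electronic energy, above the reactant at its lowest located minimum.

B: That counts the bare electronic energy. Where does the saddle point stand once the vibrations enter?

A: With zero-point energy included, the step has a 26.4 kcal/mol barrier at ωB97M-V/def2-TZVP//B3LYP-D3(BJ)/def2-SVP in the gas phase, in electronic energy with zero-point energy, above the reactant at its lowest located minimum.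

B: And with the thermal terms, as an enthalpy?

A: Here the calculation arrives at a 26.4 kcal/mol barrier at ωB97M-V/def2-TZVP//B3LYP-D3(BJ)/def2-SVP in the gas phase, in enthalpy, above the reactant at its lowest located minimum.

B: Free energy next, with every mode treated as harmonic. Where does that put it?

A: The saddle point carries a 26.0 kcal/mol barrier at ωB97M-V/def2-TZVP//B3LYP-D3(BJ)/def2-SVP in the gas phase, in free energy (harmonic, 1 atm), above the reactant at its lowest located minimum.

B: What happens when the low modes get a treatment of their own?

A: The climb comes out as a 26.2 kcal/mol barrier at ωB97M-V/def2-TZVP//B3LYP-D3(BJ)/def2-SVP in the gas phase, in free energy (low modes after Grimme, 1 atm), above the reactant at its lowest located minimum.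

B: Those free energies refer to a pressure. What is the other reference, in plain terms?

A: The standard state is the reference condition of a free energy, and for a dissolved species it is a fixed concentration. Referred to that concentration, the harmonic treatment gives a 26.0 kcal/mol barrier at ωB97M-V/def2-TZVP//B3LYP-D3(BJ)/def2-SVP in the gas phase, in free energy (harmonic, 1 M), above the reactant at its lowest located minimum. The treatment of low modes after Grimme gives a 26.2 kcal/mol barrier at ωB97M-V/def2-TZVP//B3LYP-D3(BJ)/def2-SVP in the gas phase, in free energy (low modes after Grimme, 1 M), above the reactant at its lowest located minimum.

B: Where does the step lead?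

A: The step has a reaction energy of -5.2 kcal/mol at B3LYP-D3(BJ)/def2-SVP in the gas phase, in electronic energy, between the minima at the two ends of the path. The calculation also yields a reaction energy of -3.3 kcal/mol at ωB97M-V/def2-TZVP//B3LYP-D3(BJ)/def2-SVP in the gas phase, in electronic energy, between the minima at the two ends of the path.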